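In `O=[C:9]=[CH:1]Br`, C1 carries a bromine atom and a hydrogen atom and is doubly bonded to C9, and C9 carries the terminal oxygen of the ketene. In `[O:6]=[CH:3]C1CC1`, C3 carries a hydrogen atom and a cyclopropyl group and is doubly bonded to O6. The product `O=[C:9]1[O:6][C@H:3](C2CC2)[C@@H:1]1Br` is drawn with a four-membered lactone ring made of C9, C1, C3 and O6, with the bromine atom still on C1 and the cyclopropyl group still on C3. Two bonds form, C1-C3 and C9-O6, while C1-C9 drops to a single bond and C3-O6 drops to a single bond. The saddle point of this step and the minima on both sides were optimised at B3LYP-D3(BJ)/def2-SVP in the gas phase; each further level is a single point on those geometries. How high is the barrier at each level, and what is the reaction energy? By how much does each barrier differ from that of the level at which the geometries were found? Unless something else is named, an energy here is an electronic energy at B3LYP-D3(BJ)/def2-SVP in the gas phase, and a barrier is counted from the separated molecules. The calculation gives a 16.0 kcal/mol barrier in electronic energy above the separated molecules at B3LYP-D3(BJ)/def2-SVP in the gas phase. Beside it stands a -33.1 kcal/mol reaction energy in electronic energy between the separate, relaxed molecules of the two sides at B3LYP-D3(BJ)/def2-SVP in the gas phase. The first single point in the series yields a 21.1 kcal/mol barrier in electronic energy above the separated molecules at B3LYP/def2-SVP//B3LYP-D3(BJ)/def2-SVP in the gas phase, together with a -27.1 kcal/mol reaction energy in electronic energy between the separate, relaxed molecules of the two sides at B3LYP/def2-SVP//B3LYP-D3(BJ)/def2-SVP in the gas phase. In electronic energy in the gas phase, the change from B3LYP-D3(BJ)/def2-SVP to B3LYP/def2-SVP//B3LYP-D3(BJ)/def2-SVP raises the barrier, counted from the separated molecules, by 5.1 kcal/mol. Another functional on the same basis set yields a 13.8 kcal/mol barrier in electronic energy above the separated molecules at PBE0-D3(BJ)/def2-SVP//B3LYP-D3(BJ)/def2-SVP in the gas phase, together with a -41.1 kcal/mol reaction energy in electronic energy between the separate, relaxed molecules of the two sides at PBE0-D3(BJ)/def2-SVP//B3LYP-D3(BJ)/def2-SVP in the gas phase. In electronic energy in the gas phase, the change from B3LYP-D3(BJ)/def2-SVP to PBE0-D3(BJ)/def2-SVP//B3LYP-D3(BJ)/def2-SVP lowers the barrier, counted from the separated molecules, by 2.3 kcal/mol. Then one functional appears with two basis sets. The first of the pair yields an 18.3 kcal/mol barrier in electronic energy above the separated molecules at M06-2X/6-31G(d)//B3LYP-D3(BJ)/def2-SVP in the gas phase, together with a -38.2 kcal/mol reaction energy in electronic energy between the separate, relaxed molecules of the two sides at M06-2X/6-31G(d)//B3LYP-D3(BJ)/def2-SVP in the gas phase. In electronic energy in the gas phase, the change from B3LYP-D3(BJ)/def2-SVP to M06-2X/6-31G(d)//B3LYP-D3(BJ)/def2-SVP raises the barrier, counted from the separated molecules, by 2.2 kcal/mol. The second of the pair yields a 21.0 kcal/mol barrier in electronic energy above the separated molecules at M06-2X/def2-TZVP//B3LYP-D3(BJ)/def2-SVP in the gas phase, together with a -32.5 kcal/mol reaction energy in electronic energy between the separate, relaxed molecules of the two sides at M06-2X/def2-TZVP//B3LYP-D3(BJ)/def2-SVP in the gas phase. In electronic energy in the gas phase, the change from B3LYP-D3(BJ)/def2-SVP to M06-2X/def2-TZVP//B3LYP-D3(BJ)/def2-SVP raises the barrier, counted from the separated molecules, by 5.0 kcal/mol. The final level in the series yields a 20.3 kcal/mol barrier in electronic energy above the separated molecules at ωB97M-V/def2-TZVP//B3LYP-D3(BJ)/def2-SVP in the gas phase, together with a -34.0 kcal/mol reaction energy in electronic energy between the separate, relaxed molecules of the two sides at ωB97M-V/def2-TZVP//B3LYP-D3(BJ)/def2-SVP in the gas phase. In electronic energy in the gas phase, the change from B3LYP-D3(BJ)/def2-SVP to ωB97M-V/def2-TZVP//B3LYP-D3(BJ)/def2-SVP raises the barrier, counted from the separated molecules, by 4.2 kcal/mol.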